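Let us put the drawing on the board and read it: `C1C[C:7]([CH:8]=[CH2:4])=[CH:2]C1.CCOC(=O)[C:1]#[CH:6]>>CCOC(=O)[C:1]1=[CH:6][C@H:2]2CCC[C:7]2=[CH:8][CH2:4]1`. C7 and C2 are the two carbons of the double bond inside the five-membered ring, and C7 also carries the vinyl group, made up of C8 and its methylene end C4. C2 bears a hydrogen and has a ring methylene next to it. On the other molecule, C1 of the triple bond bears the ethyl ester group and C6 bears a hydrogen. We can pair the atoms straight from the product: C4-C1 forms and C2-C6 forms, so a new six-membered ring closes onto the five-membered one. C7-C2 drops to a single bond, C4-C8 drops to a single bond, and C8-C7 rises to a double bond. C1-C6 drops to a double bond.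

As drawn, from left to right, this step is a Diels-Alder reaction with an alkyne as the dienophile. Turning an acyl group about its bond to the alkyne carbon can give more than one saddle point, and only one of them is given here, so its barrier is not shown to be the lowest; in a check of twelve reactions of ester and ketone alkynes (b3lyp-d3bj with def2-svp, three starts each, one group turned) two or three were found, the next about as high as the lowest on ten.

How high is the climb, and where does the path end? We begin with what a forecaster made of these structures. The forecaster reasoned that the diene must reach the s-cis arrangement about C7-C8 at a small cost. It argued that the ester group lowers the empty orbital of the alkyne. The forecaster thought that the alkyl substitution raises the filled orbital of the diene, and it judged the match to be good. The alkyne was thought to be slightly less reactive than the matching alkene. For the product side, the forecaster reasoned that two pi bonds are traded for two sigma bonds, and it judged the pi bond of the triple bond to be weak. It expected a further gain from the ester conjugated with the new double bond. The forecaster expected alkyne additions of this type to run more steeply downhill than their alkene counterparts. It expected the lost conjugation of the diene and the new ring fusion to offset part of that.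

Now we turn to the calculation. Energies are given in electronic energy at ωB97M-V/def2-TZVP//B3LYP-D3(BJ)/def2-SVP in the gas phase and a barrier is counted from the separated molecules, unless something else is named. For our saddle point we write down a 17.0 kcal/mol barrier at ωB97M-V/def2-TZVP//B3LYP-D3(BJ)/def2-SVP in the gas phase, in electronic energy, above the separated molecules. The blind forecast of 21.0 kcal/mol for the barrier in electronic energy above the separated molecules at ωB97M-V/def2-TZVP//B3LYP-D3(BJ)/def2-SVP in the gas phase lies 4.0 kcal/mol over the calculated value.

Next we move the zero. The two partners also sit together at the reactant end of the path, and from that starting point the calculation has a 19.2 kcal/mol barrier at ωB97M-V/def2-TZVP//B3LYP-D3(BJ)/def2-SVP in the gas phase, in electronic energy, above the complex of the two partners. The distance between the two zeros can also be read at the level of the geometries.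

Counted from the complex of the two partners the barrier in electronic energy at B3LYP-D3(BJ)/def2-SVP in the gas phase is 3.9 kcal/mol higher than counted from the separated molecules. Keep basis-set superposition in mind: with a double-zeta basis, partners that sit close use each other's basis functions, so the complex and the saddle point both come out a few kcal/mol too low relative to the separated molecules.

Now we keep the structures on the board and change the method. On the geometries optimised at B3LYP-D3(BJ)/def2-SVP, the saddle point's and those of the minima on both sides, the barrier in electronic energy above the separated molecules in the gas phase comes to 10.6 kcal/mol at B3LYP-D3(BJ)/def2-SVP, 16.7 kcal/mol at M06-2X/def2-TZVP, 11.2 kcal/mol at PBE0-D3(BJ)/def2-TZVP and 17.0 kcal/mol at ωB97M-V/def2-TZVP. We can write the shifts beside these values, one at a time. Set against B3LYP-D3(BJ)/def2-SVP, M06-2X/def2-TZVP//B3LYP-D3(BJ)/def2-SVP raises the barrier, counted from the separated molecules, by 6.1 kcal/mol; both barriers are in electronic energy in the gas phase. The second shift goes next to it on the board. Set against B3LYP-D3(BJ)/def2-SVP, PBE0-D3(BJ)/def2-TZVP//B3LYP-D3(BJ)/def2-SVP moves the barrier, counted from the separated molecules, by 0.6 kcal/mol: the two values count as about the same; both barriers are in electronic energy in the gas phase.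

That leaves the far end of the path. The step ends at a -65.6 kcal/mol reaction energy at ωB97M-V/def2-TZVP//B3LYP-D3(BJ)/def2-SVP in the gas phase, in electronic energy, between the minima at the two ends of the path. The geometry method gives a -66.0 kcal/mol reaction energy at B3LYP-D3(BJ)/def2-SVP in the gas phase, in electronic energy, between the minima at the two ends of the path. The two sides come to a -67.6 kcal/mol reaction energy at ωB97M-V/def2-TZVP//B3LYP-D3(BJ)/def2-SVP in the gas phase, in electronic energy, between the separate, relaxed molecules of the two sides. The blind forecast of -52.0 kcal/mol for the reaction energy in electronic energy between the separate, relaxed molecules of the two sides at ωB97M-V/def2-TZVP//B3LYP-D3(BJ)/def2-SVP in the gas phase lies 15.6 kcal/mol over the calculated value.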